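The alcohol `[OH:7][CH2:6]C(F)F` carries a difluoromethyl group on C6, and C6 also holds H6 and the hydroxyl oxygen O7, which bears H7. The imine `C/[N:3]=[CH:8]/c1cccnc1` has a pyridyl ring on C8 and a methyl group on N3. The step as drawn is `FC(F)[CH2:6][OH:7].C/[N:3]=[CH:8]/c1cccnc1>>FC(F)[CH:6]=[O:7].C[NH:3][CH2:8]c1cccnc1`. As drawn, from left to right, this step is an uncatalysed transfer of two hydrogens from an alcohol to an imine. H6-C8 and H7-N3 form, and H6-C6 and O7-H7 break. C6-O7 rises to a double bond and C8-N3 drops to a single bond.

The forecaster reasoned that breaking two bonds at once would be costly while C6 and C8 both rehybridised. The forecaster expected the difluoromethyl group to make H6 a reluctant hydride donor and to raise the barrier. It reasoned that the pyridyl ring would make C8 a willing hydride acceptor and compensate in part. The forecaster judged the net barrier to stand somewhat below that of a purely aliphatic alcohol and imine. The forecaster reasoned that reducing the imine would release roughly what oxidising the alcohol would cost. It expected the fluorines beside the new carbonyl to push the energy uphill. It expected the pyridyl imine to lose some stabilisation on reduction. The forecaster concluded that the step would be essentially thermoneutral and marginally downhill.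

The question now is how high the saddle point stands. Here the level is ωB97M-V/def2-TZVP//B3LYP-D3(BJ)/def2-SVP in the gas phase, energies are told in electronic energy and a barrier is measured from the separated molecules, save where something else is named. The calculation gives a 30.1 kcal/mol barrier in electronic energy above the separated molecules at ωB97M-V/def2-TZVP//B3LYP-D3(BJ)/def2-SVP in the gas phase. The blind forecast of 38.0 kcal/mol for the barrier in electronic energy above the separated molecules at ωB97M-V/def2-TZVP//B3LYP-D3(BJ)/def2-SVP in the gas phase was 7.9 kcal/mol too high.

The same saddle point can be quoted in other kinds of energy. The first correction brings a 28.6 kcal/mol barrier in electronic energy with zero-point energy above the separated molecules at ωB97M-V/def2-TZVP//B3LYP-D3(BJ)/def2-SVP in the gas phase. The enthalpy of activation is the enthalpy difference between the saddle point and the starting molecules: electronic energy plus zero-point energy plus thermal corrections. The step then has a 28.1 kcal/mol barrier in enthalpy above the separated molecules at ωB97M-V/def2-TZVP//B3LYP-D3(BJ)/def2-SVP in the gas phase. For free energy, the step carries a 40.1 kcal/mol barrier in free energy (low modes after Grimme, 1 M) above the separated molecules at ωB97M-V/def2-TZVP//B3LYP-D3(BJ)/def2-SVP in the gas phase.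

Next comes the method. Level after level on the same structures (the saddle point and the minima on both sides, from B3LYP-D3(BJ)/def2-SVP), the barrier in electronic energy above the separated molecules in the gas phase reads 18.8 kcal/mol at B3LYP-D3(BJ)/def2-SVP, 27.5 kcal/mol at M06-2X/6-31G(d), 31.2 kcal/mol at M06-2X/def2-TZVP, 18.2 kcal/mol at PBE0-D3(BJ)/def2-SVP and 30.1 kcal/mol at ωB97M-V/def2-TZVP.

Continuum solvent enters at the end of this survey. At B3LYP-D3(BJ)/def2-SVP, in electronic energy, the SMD (solvation model based on density) continuum model of acetonitrile in place of the gas phase moves the barrier, counted from the separated molecules, by 0.7 kcal/mol: the two values count as about the same.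

There remains the place where the step leads. The step has a reaction energy that comes to 10.9 kcal/mol in electronic energy between the minima at the two ends of the path at ωB97M-V/def2-TZVP//B3LYP-D3(BJ)/def2-SVP in the gas phase. It also shows a reaction energy that comes to 6.6 kcal/mol in electronic energy between the separate, relaxed molecules of the two sides at ωB97M-V/def2-TZVP//B3LYP-D3(BJ)/def2-SVP in the gas phase. The blind forecast of -1.0 kcal/mol for the reaction energy in electronic energy between the separate, relaxed molecules of the two sides at ωB97M-V/def2-TZVP//B3LYP-D3(BJ)/def2-SVP in the gas phase was 7.6 kcal/mol too low.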